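`[Rh+2:6]<-1<-2<-3<-4(<-[cH-]5[cH]1[cH]4[cH]3[cH]52)([O:2]C(C(C)(C)C)=[O:5])<-[n:1]1c(nc2c(cccc2)c1N(C)C1CCCCCCC1)-c1cccn[cH:4]1`

The organic partner is a quinazoline that carries a pyridine ring and a methyl cyclooctyl amino group, and it sits on Rh6 through its ring nitrogen N1. You asked what this pyridine ring does at the metal, and here is the step, from the quinazoline rhodium complex to its metalated form: `[Rh+2:6]<-1<-2<-3<-4(<-[cH-]5[cH]1[cH]4[cH]3[cH]52)([O:2]C(C(C)(C)C)=[O:5])<-[n:1]1c(nc2c(cccc2)c1N(C)C1CCCCCCC1)-c1cccn[cH:4]1>>[Rh+2:6]<-1<-2<-3<-45(<-[O:2]=C(C(C)(C)C)[OH:5])(<-[n:1]6c(N(C)C7CCCCCCC7)c7c(cccc7)nc6-c6[c:4]5nccc6)<-[cH]5[cH-]4[cH]1[cH]3[cH]52`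

The step is a carbon-hydrogen cleavage at rhodium in which a bound carboxylate takes the hydrogen. C4 is the pyridine carbon beside the ring nitrogen, and it carries H4. Behind both geometries and energies stands OrbMol v2 (a neural network potential). An arrow in the drawing shows a ligand atom that lends electrons to the metal, and neighbouring carbons with arrows are held side-on as one unit. In the starting complex Rh6 holds cyclopentadienyl and pivalate. O2 is the pivalate oxygen on the metal and O5 is its partner off the metal. In the drawing Rh6-C4 and H4-O5 form while C4-H4 breaks. At the end the pivalic acid stays on Rh6 through O2, and N1 and C4 both hold the metal.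

What charge does the complex carry? The complex is a singly charged cation, taken without a counterion.

Does C4 reach the metal before its hydrogen leaves? At the start C4 touches Rh6, though the drawing shows no bond. Rh6-C4 runs from 2.52 Å at the start to 2.20 Å at the transition state and to 1.99 Å at the end. C4-H4 moves from 1.09 Å at the start to 1.27 Å at the saddle. H4-O5 passes from 1.40 Å at the saddle point to 0.98 Å at the end. Does the pivalate stay firmly on the metal? At the start Rh6-O2 is 2.02 Å, at the transition state 2.07 Å, at the end 2.12 Å. How does the hydrogen line up on its way to O5? The angle C4-H4-O5 measures 163° at the saddle point. What angles frame C4 at the metal? At the saddle point the angle N1-Rh6-C4 is 78°, at the end 79°, and at the saddle point the angle O2-Rh6-C4 comes to 101°.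

OrbMol v2 was fitted to ωB97M-V/def2-TZVPD, and a small network taught at that level on like steps corrected the electronic energies. Where does the count begin? The barrier starts from the form with one free carboxylate arm, not from the chelate. Gas-phase electronic energy is meant, counted from the first minimum. The step takes a climb of 5.9 kcal/mol to the saddle point. The barrier belongs to one starting conformer. The end lies 16.3 kcal/mol below the start. Undoing it costs 22.2 kcal/mol for the reverse step. What do these energies leave out? The electronic energies include no zero-point energy, while a hydrogen moves in this step. This is a single step of the cycle, from a complex treated as formed.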